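Start with the drawing: `CO[c:3]1[cH:4][cH:1]o[cH:5]1.COC(=O)OC[CH:9]=[O:7]>>COC(=O)OC[C@@H:9]1[C@@H:1]2O[C@@H:5]([C:3](OC)=[CH:4]2)[O:7]1`. The five-membered ring has its oxygen between C1 and C5, and both of those carbons carry hydrogen. C3 carries the methoxy group and sits between C5 and C4. In the second molecule, C9 is the aldehyde carbon, double-bonded to O7, and its neighbour is a methylene group that leads through an oxygen to the carbonate.

As drawn, from left to right, this step is a hetero-Diels-Alder reaction of a diene with a heterodienophile.

C1-C9 forms and C5-O7 forms, so C1 and C5 become bridgehead carbons, with the old ring oxygen as the bridge. C9-O7 drops to a single bond and C4-C3 rises to a double bond, which leaves the methoxy group on an alkene carbon. At the transition state the reacting atoms form a ring of six atoms, and this path is the exo one.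

The forecaster reasoned that the carbonate would only mildly withdraw electrons from the aldehyde. It reasoned that the aldehyde would be weakly activated. It thought the two molecules would be poorly matched with no Lewis acid present. The forecaster concluded that the step would face a real barrier. For the end point, the forecaster reasoned that two new sigma bonds would replace the carbonyl pi bond and the conjugation of the ring. It thought the bridged product would pay a price for its shape. It thought the acetal at C5 and the enol ether would return some stabilisation. The forecaster concluded that the products should lie below the separated molecules.

From here on, unless something else is named, an energy here is an electronic energy at ωB97M-V/def2-TZVP on geometries from B3LYP-D3(BJ)/def2-SVP in the gas phase and a barrier is counted from the separated molecules. The calculation gives a barrier of 22.0 kcal/mol above the separated molecules, in electronic energy at ωB97M-V/def2-TZVP//B3LYP-D3(BJ)/def2-SVP in the gas phase. Concerning the height of the climb, the blind forecast of 26.0 kcal/mol for the barrier in electronic energy above the separated molecules at ωB97M-V/def2-TZVP//B3LYP-D3(BJ)/def2-SVP in the gas phase came out 4.0 kcal/mol too high.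

Now the ladder of energy kinds for this same saddle point. The first rung above the barrier just given is a barrier of 23.8 kcal/mol above the separated molecules, in electronic energy with zero-point energy at ωB97M-V/def2-TZVP//B3LYP-D3(BJ)/def2-SVP in the gas phase. Next along comes a barrier of 23.2 kcal/mol above the separated molecules, in enthalpy at ωB97M-V/def2-TZVP//B3LYP-D3(BJ)/def2-SVP in the gas phase.

The quantity to reach for next is the one that enters a rate expression for passing the saddle point.

The first free-energy rung is a barrier of 36.6 kcal/mol above the separated molecules, in free energy (harmonic, 1 atm) at ωB97M-V/def2-TZVP//B3LYP-D3(BJ)/def2-SVP in the gas phase. Its counterpart in the other standard state is a barrier of 34.7 kcal/mol above the separated molecules, in free energy (harmonic, 1 M) at ωB97M-V/def2-TZVP//B3LYP-D3(BJ)/def2-SVP in the gas phase. Treating the low modes differently brings a barrier of 37.8 kcal/mol above the separated molecules, in free energy (low modes after Grimme, 1 atm) at ωB97M-V/def2-TZVP//B3LYP-D3(BJ)/def2-SVP in the gas phase. The last rung is a barrier of 35.9 kcal/mol above the separated molecules, in free energy (low modes after Grimme, 1 M) at ωB97M-V/def2-TZVP//B3LYP-D3(BJ)/def2-SVP in the gas phase.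

Now where the step leads. The step has a reaction energy that comes to -6.7 kcal/mol between the separate, relaxed molecules of the two sides, in electronic energy at ωB97M-V/def2-TZVP//B3LYP-D3(BJ)/def2-SVP in the gas phase. The blind forecast of -6.0 kcal/mol for the reaction energy in electronic energy between the separate, relaxed molecules of the two sides at ωB97M-V/def2-TZVP//B3LYP-D3(BJ)/def2-SVP in the gas phase came out 0.7 kcal/mol too high, which counts as a hit. The path itself has a reaction energy that comes to 3.4 kcal/mol between the minima at the two ends of the path, in electronic energy at ωB97M-V/def2-TZVP//B3LYP-D3(BJ)/def2-SVP in the gas phase. The same path carries a reaction energy that comes to 9.2 kcal/mol between the minima at the two ends of the path, in electronic energy at B3LYP-D3(BJ)/def2-SVP in the gas phase.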